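This answer has to say how high the barrier of the step `Cn1cc[n:4]c1.CC[C@H:3](C)[Cl:6]>>CC[C@@H:3](C)[n+:4]1ccn(C)c1.[Cl-:6]` stands, how long the two changing bonds are at the transition state, and where that transition state lies along the path.

The forecaster reasoned that the lone pair on N4 should attack C3 from the side opposite Cl6. That lone pair was thought to lie in the ring plane and to stand outside the electron sextet of the ring. Both bond changes should then pass through one trigonal-bipyramidal arrangement at C3. The forecaster argued that the methyl and ethyl groups on C3 would stabilise a partial positive charge there. That charge should let the carbon-chlorine bond loosen somewhat. The forecaster judged the ring to be a good but unexceptional neutral nucleophile. The forecaster reasoned that a polar medium should stabilise a transition state on its way from two neutral molecules to an ion pair. It reasoned that bringing two molecules together should add an entropic cost to the free-energy barrier. The forecaster concluded with one value for the barrier. It expected one length for N4-C3 and one for C3-Cl6. The forecaster pictured the transition state as central.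

Now the calculation. The step drawn here, read from left to right, is a Menshutkin-type alkylation of an azine or azole at nitrogen by an alkyl halide. Partner A is `Cn1cc[n:4]c1`, which bears N4, and partner B is `CC[C@H:3](C)[Cl:6]`, which bears C3 and Cl6. In the drawing, N4 is the ring nitrogen without a methyl group, C3 is the carbon that carries a methyl group, an ethyl group and Cl6, and the step forms N4-C3 and breaks C3-Cl6.

The geometry comes next. The calculation locates a saddle point with a single imaginary frequency of 324i cm-1. The optimised structure has N4-C3 measuring 2.37 Å at the transition state. The forecast of 2.15 Å for N4-C3 turned out 0.22 Å too short. The path then reaches N4-C3 measuring 1.48 Å at the product end of the path. The other bond begins with C3-Cl6 measuring 1.87 Å at the reactant end of the path. The saddle point has C3-Cl6 measuring 2.47 Å at the transition state. The forecast of 2.40 Å for C3-Cl6 turned out 0.07 Å too short, which counts as a hit.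

How far have the two bonds come at the saddle point? For this question, bond orders are Wiberg bond orders in the IAO basis and charges are IAO charges, at B3LYP-D3(BJ)/ma-def2-SVP (with p functions on hydrogen). The structure has an N4-C3 bond order of 0.21 at the transition state and a C3-Cl6 bond order of 0.38. N4-C3 has covered 22% of the way to its product bond order, and C3-Cl6 has covered 58% of the way to its product bond order. On average the two forming and breaking bonds stand at 40% of their change in bond order. The two bonds show a synchronicity of 0.55 at the transition state. The blind forecast that the transition state would be central holds: the transition state is central. Along the path the bonds change in one stage, and C3-Cl6 is further along than N4-C3 at the transition state. Turning to the motion across the saddle point, N4-C3 makes up 47% of the stretching of the two forming and breaking bonds in the imaginary mode, and C3-Cl6 makes up 53% of the stretching of the two forming and breaking bonds in the imaginary mode.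

Where does the charge go on the way to the saddle point? The nitrogen goes from a charge of -0.41 e on N4 at the reactant end of the path to a charge of -0.30 e on N4 at the transition state. The chlorine goes from a charge of -0.22 e on Cl6 at the reactant end of the path to a charge of -0.71 e on Cl6 at the transition state. Counted by molecule, partner A has given up 0.16 e of charge at the transition state, and partner B has taken up 0.16 e of charge at the transition state. On the orbital side, the gap from the HOMO of partner A to the LUMO of partner B at B3LYP-D3(BJ)/ma-def2-SVP (with p functions on hydrogen), 6.7 eV, is smaller than the gap from the HOMO of partner B to the LUMO of partner A at B3LYP-D3(BJ)/ma-def2-SVP (with p functions on hydrogen), 8.3 eV.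

The energies remain. Unless something else is named, an energy here is a free energy (low modes after Grimme, 1 atm) at ωB97M-V/def2-TZVP on geometries from B3LYP-D3(BJ)/ma-def2-SVP (with p functions on hydrogen) in a conductor-like polarizable continuum model of acetonitrile and a barrier is counted from the separated molecules; the geometries were optimised in that medium too. Which partner pays for reaching the transition-state shape? The electronic distortion energy of partner B at B3LYP-D3(BJ)/ma-def2-SVP (with p functions on hydrogen) in a conductor-like polarizable continuum model of acetonitrile, 19.8 kcal/mol, is larger than that of partner A, 0.1 kcal/mol. Between the distorted partners the calculation has an electronic interaction energy of -7.0 kcal/mol between the two distorted partners at the transition state at B3LYP-D3(BJ)/ma-def2-SVP (with p functions on hydrogen) in a conductor-like polarizable continuum model of acetonitrile.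

The medium comes next. The barrier, counted from the separated molecules, falls by 6.2 kcal/mol on the way from the gas phase into a conductor-like polarizable continuum model of dichloromethane, at B3LYP-D3(BJ)/ma-def2-SVP (with p functions on hydrogen), both on the geometries optimised in a conductor-like polarizable continuum model of acetonitrile, in electronic energy. The barrier, counted from the separated molecules, falls by 7.0 kcal/mol on the way from the gas phase into a conductor-like polarizable continuum model of acetonitrile, at B3LYP-D3(BJ)/ma-def2-SVP (with p functions on hydrogen), both on the geometries optimised in a conductor-like polarizable continuum model of acetonitrile, in electronic energy.

The step as a whole comes to a reaction energy of -8.9 kcal/mol in free energy (low modes after Grimme, 1 atm) between the separate, relaxed molecules of the two sides at ωB97M-V/def2-TZVP//B3LYP-D3(BJ)/ma-def2-SVP (with p functions on hydrogen) in a conductor-like polarizable continuum model of acetonitrile. The saddle point carries a barrier that comes to 13.0 kcal/mol in electronic energy above the separated molecules at B3LYP-D3(BJ)/ma-def2-SVP (with p functions on hydrogen) in a conductor-like polarizable continuum model of acetonitrile. Keeping the structures of the saddle point and of the minima on both sides as B3LYP-D3(BJ)/ma-def2-SVP (with p functions on hydrogen) gave them, the barrier in free energy (low modes after Grimme, 1 atm) above the separated molecules in a conductor-like polarizable continuum model of acetonitrile is 23.8 kcal/mol at B3LYP-D3(BJ)/ma-def2-SVP (with p functions on hydrogen), 26.8 kcal/mol at B3LYP-D3(BJ)/def2-TZVP, 30.9 kcal/mol at PBE0-D3(BJ)/def2-TZVP, 31.2 kcal/mol at ωB97X-D/def2-TZVP and 31.1 kcal/mol at ωB97M-V/def2-TZVP. The blind forecast of 28.0 kcal/mol for the barrier in free energy (low modes after Grimme, 1 atm) above the separated molecules at ωB97M-V/def2-TZVP//B3LYP-D3(BJ)/ma-def2-SVP (with p functions on hydrogen) in a conductor-like polarizable continuum model of acetonitrile turned out 3.1 kcal/mol too low.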